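The forecaster could see the structures, the bonds that change, the level, the medium and the question asked; it could see no number of the calculation. The step as drawn is `[CH:3]#[N+:2][CH2-:1].CN(C)C(=O)[CH:5]=[CH2:6]>>CN(C)C(=O)[C@H:5]1[CH:3]=[N:2][CH2:1][CH2:6]1`. As drawn, from left to right, this step is a 1,3-dipolar cycloaddition of a nitrile ylide to an alkene. Partner A is `[CH:3]#[N+:2][CH2-:1]`, which bears C1, N2 and C3, and partner B is `[CH2:6]=[CH:5]C(=O)N(C)C`, which bears C5 and C6. Read off the drawing, two bonds form, C3-C5 and C1-C6, so a five-membered ring closes through C1, N2, C3, C5 and C6. C5-C6 drops to a single bond, N2-C3 drops from a triple to a double bond, and the dimethylamide group stands on C5.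

The forecaster reasoned that the dimethylamide group would draw electron density out of the alkene and make C6 the electrophilic site. In the forecaster's view the carbanion-like end at C1 should reach for C6. The nitrilium carbon C3 should then meet C5, expected to be the less electron-poor carbon. The forecaster therefore expected C1-C6 to be the tighter of the two forming bonds at the transition state and C3-C5 to stay long. The forecaster pictured the nitrile ylide as a high-energy dipole with frontier orbitals close in energy to those of an electron-poor alkene. It reasoned that the amide group would lower the acceptor orbital of the alkene and speed the addition. The forecaster concluded that long bonds and barely distorted reactants would mean an early transition state.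

The optimised saddle point has a single imaginary frequency of 369i cm-1, and along the path the bonds change in one stage. Its geometry shows C3-C5 measuring 2.51 Å at the transition state. The forecast of 2.75 Å for C3-C5 was 0.24 Å too long. The other forming bond appears as C1-C6 measuring 2.35 Å. The forecast of 2.20 Å for C1-C6 was 0.15 Å too short, which counts as a hit. The path ends with C3-C5 measuring 1.53 Å at the product end of the path and C1-C6 measuring 1.55 Å. Both forming bonds take part in the motion across the saddle point: C3-C5 makes up 33% of the stretching of the two forming bonds in the imaginary mode, and C1-C6 makes up 67% of the stretching of the two forming bonds in the imaginary mode.

The frontier orbitals of the separate partners come next. Between them, the gap from the HOMO of partner B to the LUMO of partner A at B3LYP-D3(BJ)/def2-SVP, 6.1 eV, is larger than the gap from the HOMO of partner A to the LUMO of partner B at B3LYP-D3(BJ)/def2-SVP, 4.7 eV.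

Energies are the following question. For these, what follows is electronic energy at ωB97M-V/def2-TZVP on geometries from B3LYP-D3(BJ)/def2-SVP in the gas phase, with each barrier counted from the separated molecules, wherever nothing else is named. The overall step comes with a reaction energy of -76.7 kcal/mol in electronic energy between the separate, relaxed molecules of the two sides at ωB97M-V/def2-TZVP//B3LYP-D3(BJ)/def2-SVP in the gas phase. The climb to the saddle point appears first as a barrier that comes to 8.4 kcal/mol in electronic energy above the complex of the two partners at ωB97M-V/def2-TZVP//B3LYP-D3(BJ)/def2-SVP in the gas phase. A second count of that climb yields a barrier that comes to 1.5 kcal/mol in electronic energy above the separated molecules at ωB97M-V/def2-TZVP//B3LYP-D3(BJ)/def2-SVP in the gas phase. The blind forecast of 6.0 kcal/mol for the barrier in electronic energy above the separated molecules at ωB97M-V/def2-TZVP//B3LYP-D3(BJ)/def2-SVP in the gas phase was 4.5 kcal/mol too high.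

How far have the bonds come at the saddle point? Here the charges are IAO charges and the bond orders are of Wiberg's kind, in the IAO basis, at B3LYP-D3(BJ)/def2-SVP. The two forming bonds appear as C3-C5 with a bond order of 0.20 at the transition state and C1-C6 with a bond order of 0.28. Within the partners, the calculation shows C5-C6 with a bond order of 1.65 and N2-C1 with a bond order of 1.45. Charge moves between the two molecules as well: partner A has given up 0.13 e of charge at the transition state, and partner B has taken up 0.13 e of charge at the transition state. On the scale of bond order, C3-C5 stands at 20% of its change in bond order at the transition state, and C1-C6 stands at 28% of its change in bond order. The two forming bonds have made 24% of their change in bond order on average. Beside this stands a synchronicity of 0.83 at the transition state. On the position of the saddle point along the path, the blind forecast that the transition state would be early holds: the saddle point is early.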